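On seeing `Fc1cc[c:2]([C:6](=[O:5])[N-:7][Cl:8])cc1>>Fc1cc[c:2]([N:7]=[C:6]=[O:5])cc1.[Cl-:8]`, the forecaster thought that the aryl ring would migrate from C6 to N7 as chloride left.

As drawn, from left to right, this step is a Hofmann rearrangement of an N-haloamide anion to an isocyanate and a halide ion.

What do the structures themselves demand? On the left, C6 carries O5, N7 and the ring through C2, while N7 carries the negative charge and Cl8. On the right, C2 is bound to N7, N7 to C6 and C6 to O5, and chloride stands alone. So C2-N7 forms, while C2-C6 and N7-Cl8 break.

What should the barrier depend on? The forecaster reasoned that the step would run strongly downhill but would still need partial cleavage of C2-C6. The forecaster inferred its barrier from those two considerations.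

What should the changing bonds look like at the transition state? The forecaster pictured C2 bridging C6 and N7 through its pi system. The forecaster argued that the anionic nitrogen would push electron density toward N7-Cl8. Chloride should then be expelled as the aryl group arrives. It expected C2-N7 to be partly formed and N7-Cl8 to be stretched well beyond its normal length. The forecaster concluded that the transition state would lie near the middle of the path.

What lies between the two sides in the calculation? A transition state with a single imaginary frequency of 438i cm-1.

How far has the new bond closed there? The path ends with C2-N7 measuring 1.39 Å at the product end of the path, and the saddle point shows C2-N7 measuring 1.95 Å at the transition state. The forecast of 2.05 Å for C2-N7 came out 0.10 Å too long, which counts as a hit.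

And the bond to the leaving chlorine? It starts as N7-Cl8 measuring 1.79 Å at the reactant end of the path. The computed saddle point has N7-Cl8 measuring 2.42 Å at the transition state. The forecast of 2.35 Å for N7-Cl8 came out 0.07 Å too short, which counts as a hit.

The carbon-carbon bond comes next, with C2-C6 measuring 1.52 Å at the reactant end of the path and, in the optimised saddle point, C2-C6 measuring 1.60 Å at the transition state.

How high does this saddle point stand? Energies are given in electronic energy at ωB97M-V/def2-TZVP//B3LYP-D3(BJ)/ma-def2-SVP (with p functions on hydrogen) in a conductor-like polarizable continuum model of water, unless something else is named, and a barrier is counted from the reactant at its lowest located minimum; the geometries were optimised in that medium too. For the whole step the calculation has a reaction energy in electronic energy between the separate, relaxed molecules of the two sides at ωB97M-V/def2-TZVP//B3LYP-D3(BJ)/ma-def2-SVP (with p functions on hydrogen) in a conductor-like polarizable continuum model of water that comes to -34.3 kcal/mol. The climb comes out as a barrier of 22.2 kcal/mol in electronic energy above the reactant at its lowest located minimum at ωB97M-V/def2-TZVP//B3LYP-D3(BJ)/ma-def2-SVP (with p functions on hydrogen) in a conductor-like polarizable continuum model of water. The blind forecast of 24.0 kcal/mol for the barrier in electronic energy above the reactant at its lowest located minimum at ωB97M-V/def2-TZVP//B3LYP-D3(BJ)/ma-def2-SVP (with p functions on hydrogen) in a conductor-like polarizable continuum model of water came out 1.8 kcal/mol too high, which counts as a hit.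

Where does the charge go? By bond order is meant the Wiberg bond order in the IAO basis, by charge the IAO charge, at B3LYP-D3(BJ)/ma-def2-SVP (with p functions on hydrogen). The departing atom shows Cl8 with a charge of -0.11 e at the reactant end of the path and then Cl8 with a charge of -0.71 e at the transition state. Its neighbour shows N7 with a charge of -0.54 e at the reactant end of the path and then N7 with a charge of -0.34 e at the transition state.

Which bonds carry the motion across the saddle point? N7-Cl8 makes up 49% of the stretching of the three forming and breaking bonds in the imaginary mode, C2-N7 makes up 46% of the stretching of the three forming and breaking bonds in the imaginary mode, and C2-C6 makes up 5% of the stretching of the three forming and breaking bonds in the imaginary mode.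

How far has each bond come at that point? C2-N7 has made 31% of its change in bond order at the transition state, and C2-C6 has made 28% of its change in bond order. N7-Cl8 has made 66% of its change in bond order. Along the path the bonds change in one stage. On average the three forming and breaking bonds stand at 42% of their change in bond order at the transition state. The blind forecast that the transition state would be central holds: this is a central transition state.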